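`[Au+:4]<-1(<-[P:1](C2CCCCC2)(c2c(cccc2)-c2c(OC)cccc2OC)C2CCCCC2)<-[C:2](#[C:3]1C)c1c(nc(=O)n([C@H]2CO[C@H](C2)CO)c1)[NH2:5]`

Au4 holds P1 of a phosphine on one side and the alkyne C2-C3 on the other, with a methyl on C3, a pyrimidinone ring on C2, and the amino nitrogen N5 on the ring carbon next door. Here is the step: `[Au+:4]<-1(<-[P:1](C2CCCCC2)(c2c(cccc2)-c2c(OC)cccc2OC)C2CCCCC2)<-[C:2](#[C:3]1C)c1c(nc(=O)n([C@H]2CO[C@H](C2)CO)c1)[NH2:5]>>[Au:4]([C:2]1c2cn(c(=O)nc2[NH2+:5][C:3]=1C)[C@H]1CO[C@H](C1)CO)<-[P:1](c1c(-c2c(OC)cccc2OC)cccc1)(C1CCCCC1)C1CCCCC1`. Arrows in the drawing mark ligand atoms that lend electrons to the metal, and neighbouring carbons with arrows are held side-on as one unit. The source of the coordinates and energies is OrbMol v2 (a neural network potential). The ligands of Au4 at the start include a dimethoxybiphenylyl dicyclohexylphosphine. The step is the closure of a five-membered ring by a neighbouring heteroatom on a gold-bound alkyne. In the drawing C3-N5 forms while Au4-C3 breaks. The whole bears a single positive charge, and the counterion was left out. The other steps of the cycle were not calculated.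

Working from the structures, the kind of step and a remark on the starting form, with no number in hand, the forecaster first weighed the phosphine: an electron-rich biaryl donor whose dimethoxyaryl ring shielded gold and took some bite out of the cation's pull on the alkyne, with its bulk sitting away from the reacting edge. N5 looked like a poor nucleophile, its electrons tied into the pyrimidinone ring, and attack meant giving that up. The closure also had to reach across a bent framework, with the alkyne bending hard and gold slipping towards C2 and away from C3, while the methyl on C3 helped a little with positive charge and got in the way a little. All that pointed the forecaster to a moderate barrier. The product gained a gold-vinyl bond and a new carbon-nitrogen bond, but it lost the alkyne pi bond and carried a bare acidic ammonium next to an electron-poor ring, plus some ring strain, so the forecaster took the step as near thermoneutral and a touch uphill. That in turn suggested a central to slightly late saddle, with the new bond from N5 to C3 part-way made and gold stretched well away from C3.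

Gas-phase electronic energy is meant, counted from the starting minimum, unless said otherwise; electronic energies were corrected by a small network taught on similar steps at ωB97M-V/def2-TZVPD. The step takes a climb of 22.5 kcal/mol in electronic energy to the saddle point. One initial conformer underlies the barrier. For the barrier in electronic energy the forecast was 19.0 kcal/mol, 3.5 kcal/mol too low. The step ends 5.4 kcal/mol above its start in electronic energy, and the guess for end minus start in electronic energy, 3.0 kcal/mol, came out 2.4 kcal/mol too low. That leaves 17.1 kcal/mol in electronic energy for the reverse step. The electronic energies hold no zero-point energy. OrbMol v2 approximates ωB97M-V in def2-TZVPD. The climb then turns into 23.6 kcal/mol as the free energy of activation at 298 K and one atmosphere (low modes after Grimme), and the free energy of the step at 298 K comes to 9.0 kcal/mol. The correction enters the electronic energy only, and the thermal terms are the potential's own.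

On to the geometry. At the saddle point C3-N5 is 2.19 Å, in the second minimum 1.52 Å, and the guess for C3-N5 at the transition state, 1.95 Å, lay 0.24 Å too short. Au4-C3 passes from 2.25 Å in the first minimum to 2.79 Å in the transition state and to 3.06 Å in the second minimum, and the guess for Au4-C3 in the transition structure, 2.75 Å, was 0.04 Å too short. Au4-C2 moves from 2.34 Å through 2.10 Å at the saddle to 2.06 Å, and C2-C3 runs from 1.23 Å through 1.27 Å in the transition state to 1.34 Å. The angle Au4-C2-C3 reads 109° in the transition structure, against 70° in the first minimum and 127° in the second minimum. In the first minimum Au4-P1 is 2.31 Å, at the transition state 2.31 Å, in the second minimum 2.32 Å. At the saddle point the angle P1-Au4-C2 is 176°, in the second minimum 176°.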